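In `CC(C)[C@@H:7]([CH:8]=[CH2:9])[O:5][C:1](C)=[CH2:2]` the ether oxygen O5 joins two unsaturated fragments. On one side stands C1, which bears a methyl group and a double bond to the methylene carbon C2. On the other side stands C7, which bears an isopropyl group and the vinyl unit C8 and C9. To reach `CC(C)/[CH:7]=[CH:8]/[CH2:9][CH2:2][C:1](C)=[O:5]`, C2-C9 forms and O5-C7 breaks. C1-O5 rises to a double bond and C7-C8 rises to a double bond, whereas C2-C1 drops to a single bond and C8-C9 drops to a single bond. At the transition state the reacting atoms form a ring of six atoms, in the boat shape.

The forecaster reasoned that electrons would reorganise around the ring with no separation of charge. It thought that the boat shape would cost extra energy against a chair. The methyl group on C1 was expected to ease the climb somewhat, and the isopropyl group on C7 was expected to help the carbon-oxygen bond lengthen. The forecaster argued that the isopropyl group would also be uncomfortable in a boat. For the reaction energy the forecaster reasoned that a ketone carbonyl replacing an enol ether should be a large gain, and that an internal trans alkene in place of a terminal vinyl group should add to it.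

A convention comes before any energy: energies are given in electronic energy at ωB97M-V/def2-TZVP//B3LYP-D3(BJ)/def2-SVP in the gas phase, unless something else is named, and a barrier is counted from the reactant at its lowest located minimum. For this saddle point the calculation gives a barrier of 34.2 kcal/mol in electronic energy above the reactant at its lowest located minimum at ωB97M-V/def2-TZVP//B3LYP-D3(BJ)/def2-SVP in the gas phase. Concerning the height of the climb, the blind forecast of 32.0 kcal/mol for the barrier in electronic energy above the reactant at its lowest located minimum at ωB97M-V/def2-TZVP//B3LYP-D3(BJ)/def2-SVP in the gas phase came out 2.2 kcal/mol too low. The two sides of the equation are separated by a -19.2 kcal/mol reaction energy in electronic energy between the separate, relaxed molecules of the two sides at ωB97M-V/def2-TZVP//B3LYP-D3(BJ)/def2-SVP in the gas phase. The blind forecast of -21.0 kcal/mol for the reaction energy in electronic energy between the separate, relaxed molecules of the two sides at ωB97M-V/def2-TZVP//B3LYP-D3(BJ)/def2-SVP in the gas phase came out 1.8 kcal/mol too low, which counts as a hit.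

The starting point of the count can be varied. Counting from the path's own end yields a barrier of 34.2 kcal/mol in electronic energy above the minimum at the reactant end of the path at ωB97M-V/def2-TZVP//B3LYP-D3(BJ)/def2-SVP in the gas phase.

The level of theory is the other variable available. Keeping the structures of the saddle point and of the minima on both sides as B3LYP-D3(BJ)/def2-SVP gave them, the barrier in electronic energy above the reactant at its lowest located minimum in the gas phase is 27.7 kcal/mol at B3LYP-D3(BJ)/def2-SVP, 26.3 kcal/mol at B3LYP-D3(BJ)/def2-TZVP, 35.3 kcal/mol at M06-2X/def2-TZVP, 33.8 kcal/mol at ωB97X-D/def2-TZVP and 34.2 kcal/mol at ωB97M-V/def2-TZVP. Each change can be stated against the level of the geometry: set against B3LYP-D3(BJ)/def2-SVP, B3LYP-D3(BJ)/def2-TZVP//B3LYP-D3(BJ)/def2-SVP lowers the barrier, counted from the reactant at its lowest located minimum, by 1.4 kcal/mol, both in electronic energy in the gas phase. With another functional, set against B3LYP-D3(BJ)/def2-SVP, M06-2X/def2-TZVP//B3LYP-D3(BJ)/def2-SVP raises the barrier, counted from the reactant at its lowest located minimum, by 7.6 kcal/mol, both in electronic energy in the gas phase. Finally, set against B3LYP-D3(BJ)/def2-SVP, ωB97X-D/def2-TZVP//B3LYP-D3(BJ)/def2-SVP raises the barrier, counted from the reactant at its lowest located minimum, by 6.0 kcal/mol, both in electronic energy in the gas phase.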